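Which bonds have to be made and broken in `COCC(=O)[N:1]=[S@@:7](c1ccccc1)[CH2:8][CH3:9]>>[CH2:9]=[CH2:8].COCC(=O)[NH:1][S:7]c1ccccc1`? The step drawn here, read from left to right, is a syn elimination of a sulfilimine over five centres, the nitrogen taking the beta hydrogen, giving an alkene and a sulfenamide. Read the labels across the arrow and you get one bond to make and two to break: H9-N1 forms, H9-C9 breaks and C8-S7 breaks. What do you start from? One molecule, with sulfur S7 at its centre. S7 carries three groups as drawn: a phenyl ring, an ethyl group through C8, and N1 through a double bond, and the drawing marks S7 as a stereocentre. Now look at the ethyl group. C8 is its methylene carbon, bonded to S7, C9 is its methyl carbon, and H9 is one of the three hydrogens on C9. What sits at N1? On the left it bears no hydrogen; its other neighbour is the carbonyl carbon of a methoxyacetyl group, whose chain runs from that carbonyl through a methylene carbon to an ether oxygen with a methyl group on it. What do you have on the right? Two molecules: ethene, in which C9-C8 rises to a double bond, and a sulfenamide, in which N1 now bears the former H9 and a single bond to S7, while S7 has two neighbours, N1 and the phenyl ring, with no stereocentre marked. Electronic energies in the gas phase, barriers from the reactant at its lowest located minimum; both levels on geometries from B3LYP-D3(BJ)/def2-SVP. 26.1 kcal/mol at B3LYP/def2-SVP, 23.8 kcal/mol at B3LYP-D3(BJ)/def2-SVP: this step's barrier moves by -2.3 kcal/mol between the two. The moves of 95 steps computed alike in its class have the median 0.0 kcal/mol; eight of ten are found in the span from -0.8 kcal/mol to +0.8 kcal/mol: this step lies under the lower end of that span. The class's median move is small, 0.0 kcal/mol, so it is the allowance that counts; for a next step of this class computed alike, add the class's median to its barrier at B3LYP/def2-SVP and allow 0.8 kcal/mol either way for the barrier at B3LYP-D3(BJ)/def2-SVP: eight of ten or more of the counted steps lay inside. If nothing is added, this step's barrier at B3LYP/def2-SVP is 2.3 kcal/mol off the one at B3LYP-D3(BJ)/def2-SVP; after the median is added the sum, 26.1 kcal/mol, stands 2.3 kcal/mol away, outside the allowance. This step is itself among the 95 steps counted. This step's barrier is better taken from ωB97M-V/def2-TZVP, which on the same geometries gives 34.2 kcal/mol.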